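What barrier and what reaction energy does the step below have at each level of theory applied to its structures?

With its reacting atoms labelled, the step reads `Fc1cccc([N:2]=[N+:6]=[N-:3])c1.C[CH:9]=[CH2:5]>>C[C@@H:9]1[N:2](c2cccc(F)c2)[N:6]=[N:3][CH2:5]1`. On the left, N2 carries the aromatic ring, in which the fluorine stands meta to the azide group. N6 is the middle nitrogen with the formal positive charge, and N3 is the terminal nitrogen with the formal negative charge. In the other molecule, C9 carries the methyl group and C5 is the methylene end. The step drawn here, read from left to right, is a 1,3-dipolar cycloaddition of an azide to an alkene.

Two new bonds must form: N2-C9 and N3-C5. C9-C5 drops to a single bond, and N2-N6 drops to a single bond. The product `C[C@H:9]1[CH2:5][N:3]=[N:6][N:2]1c1cccc(F)c1` holds a ring of five atoms: C9, N2, N6, N3 and C5. The methyl group stays on C9, next to the nitrogen that bears the aromatic ring.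

The saddle point and the minima on both sides were optimised at B3LYP-D3(BJ)/def2-SVP. At that saddle point the reacting atoms form a ring of five atoms. How high does this saddle point stand, what reaction energy goes with it, and what do the other levels give for these same structures?

Here the level is B3LYP-D3(BJ)/def2-SVP in the gas phase, energies are told in electronic energy and a barrier is measured from the separated molecules, save where something else is named. For the step as drawn, the calculation gives a barrier that comes to 12.5 kcal/mol in electronic energy above the separated molecules at B3LYP-D3(BJ)/def2-SVP in the gas phase. Across the whole step it finds a reaction energy of -28.9 kcal/mol in electronic energy between the separate, relaxed molecules of the two sides at B3LYP-D3(BJ)/def2-SVP in the gas phase.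

The next level keeps the functional and changes the basis set, as a single point on the structures already in hand. It yields a barrier that comes to 15.9 kcal/mol in electronic energy above the separated molecules at B3LYP-D3(BJ)/def2-TZVP//B3LYP-D3(BJ)/def2-SVP in the gas phase. For the two sides, this single point supplies a reaction energy of -22.5 kcal/mol in electronic energy between the separate, relaxed molecules of the two sides at B3LYP-D3(BJ)/def2-TZVP//B3LYP-D3(BJ)/def2-SVP in the gas phase. Set against B3LYP-D3(BJ)/def2-SVP, B3LYP-D3(BJ)/def2-TZVP//B3LYP-D3(BJ)/def2-SVP raises the barrier, counted from the separated molecules, by 3.4 kcal/mol; both barriers are in electronic energy in the gas phase.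

The remaining level keeps that basis set and changes the functional, again as a single point on those structures. Its result for the saddle point is a barrier that comes to 18.8 kcal/mol in electronic energy above the separated molecules at ωB97M-V/def2-TZVP//B3LYP-D3(BJ)/def2-SVP in the gas phase. For the two sides, it supplies a reaction energy of -31.5 kcal/mol in electronic energy between the separate, relaxed molecules of the two sides at ωB97M-V/def2-TZVP//B3LYP-D3(BJ)/def2-SVP in the gas phase. Set against B3LYP-D3(BJ)/def2-SVP, ωB97M-V/def2-TZVP//B3LYP-D3(BJ)/def2-SVP raises the barrier, counted from the separated molecules, by 6.3 kcal/mol; both barriers are in electronic energy in the gas phase.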